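Swap one group and leave the rest alone: that is the whole change here. The alkyne `C#CCc1ncco1` has an oxazol-2-yl group on its methylene carbon, and the alkyne `C#CCC(F)(F)F` has a trifluoromethyl group in that spot. The other partner, `C=[N+](C)[N-]C(=O)OC`, is identical in both reactions. Drawn with labels on the reacting atoms, the oxazol-2-yl reaction is `COC(=O)[N-:7][N+:1](C)=[CH2:2].c1coc(C[C:9]#[CH:3])n1>>COC(=O)[N:7]1[N:1](C)[CH2:2][CH:3]=[C:9]1Cc1ncco1`, and the trifluoromethyl reaction is `COC(=O)[N-:7][N+:1](C)=[CH2:2].FC(F)(F)C[C:9]#[CH:3]>>COC(=O)[N:7]1[N:1](C)[CH2:2][CH:3]=[C:9]1CC(F)(F)F`.

Take the drawing atom by atom. In the partner, N1 carries the positive charge, a methyl group and a double bond to C2, while N7 beside it carries the negative charge and the methoxycarbonyl group. The alkyne offers C3, the terminal carbon with its hydrogen, and C9, the inner carbon that holds the methylene. C2-C3 forms and N7-C9 forms, and C2-N1 drops to a single bond. The triple bond of the alkyne is drawn as a double bond in the product. The product `COC(=O)N1C(Cc2ncco2)=CCN1C` has a five-membered ring with two nitrogens side by side.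

Where does the changed group sit? It stands on no atom that gains a bond. Each group is on the methylene carbon, and that methylene is bonded to C9, which gains the bond to N7. C3 lies at the other end of the triple bond.

For anyone choosing a substrate, the open questions are plain. How high is the barrier with each group? What do the two new bonds look like at each transition state? Where does each step end?

Start with the barrier. What follows is electronic energy at ωB97M-V/def2-TZVP on geometries from B3LYP-D3(BJ)/def2-SVP in the gas phase, with each barrier counted from the separated molecules, wherever nothing else is named. Going from the trifluoromethyl member to the oxazol-2-yl member lowers the barrier in electronic energy above the separated molecules at ωB97M-V/def2-TZVP//B3LYP-D3(BJ)/def2-SVP in the gas phase by 2.3 kcal/mol, from 6.5 kcal/mol to 4.2 kcal/mol.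

Next comes the transition state of each member, bond by bond. Bond orders are Wiberg bond orders in the IAO basis, at B3LYP-D3(BJ)/def2-SVP. The changed group hangs one carbon away from C9, and the bond to ask about is N7-C9. How far has it come in each member? Then C2-C3, at the terminal end of the alkyne: how far has that one come? And how evenly do the two bonds move? The two members are about the same in the mean share of their change in bond order that the two forming bonds have made, the share of its change in bond order that C2-C3 has made, the share of its change in bond order that N7-C9 has made and the synchronicity, all at the transition state. As for the place of the transition state on the path, the transition state is early in both members.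

Now the end of the step. Both products carry the new ring, with the changed group still on its methylene. The reaction energy in electronic energy between the separate, relaxed molecules of the two sides at ωB97M-V/def2-TZVP//B3LYP-D3(BJ)/def2-SVP in the gas phase for the trifluoromethyl member, -69.0 kcal/mol, is higher than that for the oxazol-2-yl member, -70.3 kcal/mol.

Back to the barrier once more, on the method that supplied the geometries: the barrier in electronic energy above the separated molecules at B3LYP-D3(BJ)/def2-SVP in the gas phase for the trifluoromethyl member, -0.1 kcal/mol, is higher than that for the oxazol-2-yl member, -2.4 kcal/mol.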